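Take the reactant, `COC(=O)[C:4]1=[C:5](OC(F)(F)F)[C@H:9]2O[C@@H:3]1[CH:8]=[CH:7]2`, and read off what sits at its reacting atoms: you find a methyl ester group on C4, a trifluoromethoxy group on C5, and one hydrogen each on C3 and C9. With both sides written out, you have `COC(=O)[C:4]1=[C:5](OC(F)(F)F)[C@H:9]2O[C@@H:3]1[CH:8]=[CH:7]2>>COC(=O)[C:4]#[C:5]OC(F)(F)F.o1[cH:9][cH:7][cH:8][cH:3]1`. As drawn, from left to right, this step is a retro-Diels-Alder loss of an alkyne from a 7-oxanorbornadiene to a furan.

What does the reactant look like, then? You have a six-membered ring of carbons running C3, C4, C5, C9, C7, C8, with one double bond between C4 and C5 and another between C7 and C8. A single oxygen atom bridges C3 and C9, across the ring.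

And what stands on the right? You get two separate molecules. One is the alkyne `COC(=O)[C:4]#[C:5]OC(F)(F)F`, which holds C4 and C5. The other is furan, `o1[cH:9][cH:7][cH:8][cH:3]1`, a five-membered ring made of the bridging oxygen with C3, C8, C7 and C9.

Which bonds are gone? C9-C5 breaks and C3-C4 breaks. Look at what stands at their ends: C9-C5 has an oxygen on each end, the bridging oxygen on C9 and the trifluoromethoxy oxygen on C5, while C3-C4 has the bridging oxygen on C3 and the carbonyl carbon of the ester on C4.

Which pairs of atoms are newly joined on the product side? None are. What you see instead is a new bond order between atoms already joined. C4-C5 rises to a triple bond. C9-C7 rises to a double bond, C8-C3 rises to a double bond, and C7-C8 drops to a single bond.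

Both levels are run on one set of geometries, from B3LYP-D3(BJ)/def2-SVP; a reaction energy is the difference between the separate, relaxed molecules of the two sides; electronic energies in the gas phase are used throughout. This step's reaction energy is 19.5 kcal/mol at B3LYP/def2-SVP and 27.8 kcal/mol at B3LYP-D3(BJ)/def2-SVP; the shift is +8.3 kcal/mol. Over 242 counted steps of this class, the median shift is +7.0 kcal/mol, with eight of ten between +5.5 kcal/mol and +10.2 kcal/mol; among those counted, this step lies inside that span. On a further step of the class, add 7.0 kcal/mol to the value at B3LYP/def2-SVP, and the result estimates its reaction energy at B3LYP-D3(BJ)/def2-SVP, allowing 3.2 kcal/mol, as far as that span reaches from the median; the margin tells how well the one level can stand in for the other in this class, not how accurate either is. On this step: 19.5 kcal/mol plus 7.0 kcal/mol gives 26.5 kcal/mol; the value computed at B3LYP-D3(BJ)/def2-SVP is 27.8 kcal/mol, 1.3 kcal/mol away, inside the margin.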